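Here is the problem as it is set. You are given the reaction `N[N:7](N)[CH2:6]C[NH:4][CH:5]=O>>C1[NH:4][CH2:6]1.N[N:7](N)[CH:5]=O`, and you are asked how high the barrier stands above the reactant and where the transition state lies between the two sides. The answer is wanted in the following convention. Bond orders (Wiberg, IAO basis) and IAO charges are ours, at B3LYP-D3(BJ)/def2-SVP on the geometries of the RGD1 data set. The saddle point and the energies are that set's own: electronic energies at B3LYP-D3/TZVP in the gas phase, each side as the set optimised it, each molecule on its own. The set assigned the saddle point to this reaction with a trained classifier, and it reports no path followed from it at a DFT level.

Begin with the structures. In the reactant, C6 is bonded to N7, and N4 carries the formyl carbon C5. In the products, N4 and C6 sit in a three-membered ring, and C5 is bonded to N7. So C6-N4 forms and N7-C5 forms, while C6-N7 breaks and N4-C5 breaks. What shape does that give the saddle point? The four reacting atoms form a ring of four.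

What would you expect with no computer at hand? The forecaster reasoned that two single bonds must break with no catalyst and no charge to help. It reasoned that N4 could not reach C6 from the back while both nitrogens are tied to C5. It also expected the formamide conjugation to be lost and the small ring to be partly paid for at the saddle point, so the barrier should be high. For C6-N4 the forecaster pictured a long partial bond, which it thought would be kept in check by the two-carbon bridge. The forecaster thought that N7 would bind to C5 in a tetrahedral-like arrangement, so that N4-C5 should be stretched only to a weakened single bond.

Now the calculation. How high is the climb? It comes out as a barrier of 95.1 kcal/mol above the reactant. On that height: the blind forecast of 80.0 kcal/mol for the barrier lies 15.1 kcal/mol under the calculated value. The two sides differ by a reaction energy of 41.1 kcal/mol. For the way back that leaves a 54.0 kcal/mol reverse barrier above the separate products.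

And the geometry? The optimised saddle point has 2.03 Å for C6-N4 and 1.61 Å for N7-C5 and 2.47 Å for C6-N7 and 1.50 Å for N4-C5 at the transition state. For the ring-closing contact, the forecast of 2.10 Å for C6-N4 is 0.07 Å longer than the calculated value and counts as a hit. The forecast of 1.55 Å for N4-C5 is 0.05 Å longer than the calculated value and counts as a hit.

How far have the bonds come? Look at the shares: C6-N7 has made 73% of its change in bond order, and N4-C5 has made 30% of its change in bond order. On average the four forming and breaking bonds stand at 53% of their change in bond order.

In short: a barrier of 95.1 kcal/mol above the reactant at B3LYP-D3/TZVP; a central transition state.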